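`O=[S:2]1(=O)[CH2:7][CH:5]=[CH:9][C@@H:4]1Cc1ccccc1`

A benzyl group sits on C4, next to the sulfur S2 with its two oxygen atoms, in the reaction drawn as `O=[S:2]1(=O)[CH2:7][CH:5]=[CH:9][C@@H:4]1Cc1ccccc1>>O=[S:2]=O.c1ccc(C/[CH:4]=[CH:9]/[CH:5]=[CH2:7])cc1`. As drawn, from left to right, this step is a cheletropic loss of sulfur dioxide from a 3-sulfolene to a diene. The reactant is a five-membered ring of S2, C7, C5, C9 and C4. S2 is joined to both ring carbons C7 and C4 and carries each oxygen by a double bond. C7 is a methylene carbon bonded to C5. C4 is a stereocentre with one hydrogen, and its ring neighbour on the other side from S2 is C9. C5 and C9 each carry one hydrogen and share the one carbon-carbon double bond of the ring. Two bonds break, C7-S2 and C4-S2, and these are the two bonds that hold S2 in the ring. S2 is lost as a separate molecule with both its oxygen atoms. In the open chain of four carbons, C7-C5 rises to a double bond, C9-C4 rises to a double bond, and C5-C9 drops to a single bond. C7 is now a terminal methylene end. C4 now bears the benzyl group at the other end of the diene, the new C9-C4 double bond is drawn trans, and the stereocentre at C4 is gone. In this class one molecule passes through the saddle point; its barriers here are measured from the reactant at its lowest located minimum, at B3LYP-D3(BJ)/def2-SVP, on that level's own geometries and harmonic frequencies, the gas ideal at 1 atm, 298.15 K. To reach a free energy of activation the electronic barrier is corrected for zero-point energy, for thermal enthalpy and, through minus the temperature times its change, for entropy. This step's barrier is 19.4 kcal/mol in electronic energy and 15.3 kcal/mol in free energy: a correction of -4.1 kcal/mol. Among 488 steps of this class the correction runs from -3.3 kcal/mol to -1.8 kcal/mol in four cases of five, with -2.6 kcal/mol as its median; the step told here lies under that range. With only the electronic barrier of a further step in hand: take off 2.6 kcal/mol, keep 0.8 kcal/mol as margin; at least four of five counted steps lay inside. The rule's answer for this step is 16.8 kcal/mol, the calculated barrier 15.3 kcal/mol; they part by 1.5 kcal/mol: outside the margin. With the geometries unchanged, a better level, ωB97M-V/def2-TZVP, gives this step an electronic barrier of 31.7 kcal/mol.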